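The ring in which the bonds change holds five atoms at the transition state of the reaction `C/[C:4](C1OCCO1)=[S+:3]\[O-:7].COC(=O)[CH:5]=[CH2:1]>>COC(=O)[C@@H:5]1[C@:4](C)(C2OCCO2)[S:3][O:7][CH2:1]1`: C4, S3 and O7 come from one partner, C5 and C1 from the other. In the sulfur-bearing partner, C4 carries a methyl group and a dioxolane ring, attached through the ring carbon that stands between its two oxygen atoms, and C4 is double-bonded to S3. S3 bears a formal positive charge and is bonded to O7, which bears a formal negative charge. The atoms C4, S3 and O7 thus make a chain with a carbon end and an oxygen end. The other partner is an alkene of two carbon atoms: C5 carries the ester group and one hydrogen, and C1 is a methylene end. Each end of the chain meets one alkene carbon as drawn: C4 joins C5, the carbon with the ester group, and O7 joins C1, the methylene end. The new bonds are C4-C5 and O7-C1. C4-S3 drops to a single bond, and C5-C1 drops to a single bond. S3-O7 is drawn as a single bond on both sides of the arrow. The formal charges on S3 and O7 are absent from the product as drawn. That product is a saturated ring of five atoms, running from S3 through O7, C1, C5 and C4 and back to S3, with sulfur and oxygen adjacent. C4 is a stereocentre there, bearing the methyl group, the dioxolane ring, S3 and C5; C5 is another, bearing the ester group, a hydrogen, C1 and C4. The bonds inside the dioxolane ring and the ester group stay as drawn. The transition state is endo, with the ester carbonyl group s-trans to the reacting C5-C1 double bond.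

Each number in a solvent rests on single points at the gas-phase geometries, in electronic energy at B3LYP-D3(BJ)/def2-SVP, and is set against the gas phase; the barrier is counted from the complex of the two partners; up to 0.5 kcal/mol counts as about the same. The calculation gives a barrier of 17.7 kcal/mol in the gas phase. The conductor-like model raises the barrier by 0.1 kcal/mol in acetonitrile and raises it by 0.1 kcal/mol in toluene: both count as about the same as in the gas phase. SMD lowers the barrier by 0.2 kcal/mol in acetonitrile and lowers it by 0.1 kcal/mol in toluene: both count as about the same as in the gas phase. Which of the two continuum models is used, the conductor-like one or SMD, moves the barrier by no more than 0.5 kcal/mol for either solvent. Charges are IAO charges. The labelled atoms are C4 and S3 of the carbon-sulfur double bond, O7 on sulfur, and C5 and C1 of the alkene; at them C4-C5 and O7-C1 form, C4-S3 drops to a single bond and C5-C1 drops to a single bond. At the transition state the labelled atoms bear 0.48 e less charge, signs aside, than at the reactant end of the path. Of every 100 steps computed alike whose labelled atoms bear over 0.10 e less charge, signs aside, at the transition state, acetonitrile in the conductor-like model lowers the barrier in 31, leaves it about the same in 35 and raises it in 34: this step is one of the 35 with about the same barrier; in SMD acetonitrile leaves this step's barrier about the same. A basis as small as def2-SVP describes oxidised sulfur poorly. B3LYP-D3(BJ)/def2-SVP puts this step's gas-phase barrier too low: on the same geometries ωB97M-V/def2-TZVP gives 25.9 kcal/mol.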